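Six atoms form the ring at the saddle point in which the bonds change, and you find them by reading the reaction as drawn: `C[C:4](C)=[CH2:9].[H]/N=[CH:2]/[NH2:3]>>C[CH:4](C)[CH3:9].N=[C:2]=[NH:3]`. Two carbon-hydrogen bonds form, a carbon-hydrogen bond breaks, a hydrogen-nitrogen bond breaks, a carbon-nitrogen single bond becomes a double bond and a carbon-carbon double bond becomes a single bond: this pattern the step shares with the other members of its class, steps that start from two molecules, all from a public data set, all recomputed at one level. Membership goes by the changing bonds and by which of them share an atom, not by what else the molecules bear; the largest member has 10 non-hydrogen atoms. What do you have in front of you? One molecule is isobutene: C4 carries two methyl groups and a double bond to C9, a methylene end with two hydrogens of its own. The other is formamidine: C2 carries H2, a double bond to a nitrogen with one hydrogen, and a single bond to N3, which bears H3 and one further hydrogen. Which hydrogens change partners? H2 and H3, one taken from carbon and one from nitrogen. C2-H2 breaks and C9-H2 forms; N3-H3 breaks and C4-H3 forms. What happens to the heavy atoms between them? C4-C9 drops to a single bond, and N3-C2 rises to a double bond. What is new in the products? One is isobutane, where C4 now bears the former H3 and C9, with the former H2, has become a methyl group. The other is carbodiimide, where C2 bears no hydrogen and has a double bond to each nitrogen, and N3 has one hydrogen left. B3LYP-D3(BJ)/def2-SVP, gas phase, for energies, geometries and harmonic frequencies alike; in this class two molecules meet at the saddle point, and both barriers count from the separated molecules. No vibration is ever at rest; what all of them keep at absolute zero is the zero-point energy, and its change enters the barrier. This step's barrier: 48.2 kcal/mol in electronic energy, 44.3 kcal/mol with zero-point energy; the correction is -3.9 kcal/mol. 51 of this class's steps give a median correction of -3.2 kcal/mol; their middle four fifths span -3.7 kcal/mol to -2.8 kcal/mol; the step told here lies under that range. On a further step of the class take 3.2 kcal/mol off the electronic barrier and keep a margin of 0.5 kcal/mol: that held in at least four of five counted steps. Applied here the rule yields 45.0 kcal/mol, the calculation 44.3 kcal/mol; that leaves 0.7 kcal/mol, which is outside the margin. B3LYP-D3(BJ)/def2-SVP puts this step's electronic barrier too low: on the same geometries ωB97M-V/def2-TZVP gives 60.4 kcal/mol.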